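What has to be known about `C/[N+:1]([CH2-:9])=[CH:4]/[C:7](C)=O.C/[CH:8]=[CH:5]/[N+](=O)[O-]>>C[N:1]1[CH2:9][C@@H:8](C)[C@H:5]([N+](=O)[O-])[C@@H:4]1[C:7](C)=O`? The forecaster thought first of the bare methylene carbon C9 as the seat of the carbanion character, probably mistakenly, since the acetyl group stabilises that charge at the C4 end. Two bonds form in this step, C4-C5 and C9-C8, and no bond is drawn as breaking. The product as drawn holds a five-membered ring with nitrogen in it. The step drawn here, read from left to right, is a 1,3-dipolar cycloaddition of an azomethine ylide to an alkene. To name the players, partner A is `[CH2-:9]/[N+:1](C)=[CH:4]\[C:7](C)=O`, which bears N1, C4, C7 and C9, and partner B is `C/[CH:8]=[CH:5]/[N+](=O)[O-]`, which bears C5 and C8. The acetyl group stands on C4, the nitro group on C5 and a methyl group on C8.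

The forecaster reasoned that the acetyl group should withdraw density from C4. The forecaster took that to leave C9 with the larger share of the negative charge on partner A, though that share probably lies on C4 and the acetyl group instead. On partner B the forecaster judged C8 to be the electrophilic site, since attack there would put the developing negative charge on the carbon bearing the nitro group. The forecaster expected the bonding of C9 to C8 to be the main interaction. That bond should be short but unformed at the transition state. C4-C5 was expected to stay much longer, since on the forecaster's premise both of its carbons should be electron-poor. On the same premise, the forecaster argued that a strongly nucleophilic C9 and a strongly electrophilic C8 should give a small frontier orbital gap and a low barrier. The transition state should then resemble the reactants, and both forming bonds should still be long.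

All of that is reasoning, and each part needs a number before it can be judged. Before any distance can mean anything, a saddle point has to exist. The calculation locates one of exo shape, with the acetyl carbonyl group s-cis to the N1-C4 double bond, and with a single imaginary frequency of 283i cm-1.

What separates C8 from C9 at this point? The optimised structure has C9-C8 measuring 2.22 Å at the transition state. The forecast of 2.15 Å for C9-C8 is 0.07 Å shorter than the calculated value and counts as a hit.

And what separates C4 from C5? Here the same structure shows C4-C5 measuring 2.72 Å. The forecast of 2.60 Å for C4-C5 is 0.12 Å shorter than the calculated value and counts as a hit. A distance needs a yardstick, and the finished ring supplies one: it has C4-C5 measuring 1.55 Å at the product end of the path and C9-C8 measuring 1.53 Å.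

How high is the climb to this structure? A number means little until its terms are fixed. Here, what follows is electronic energy at ωB97M-V/def2-TZVP on geometries from B3LYP-D3(BJ)/def2-SVP in the gas phase, with each barrier counted from the separated molecules, wherever nothing else is named. A single functional would leave the reader trusting one figure, so three are worth setting side by side. Level after level on the same structures (the saddle point and the minima on both sides, from B3LYP-D3(BJ)/def2-SVP), the barrier in electronic energy above the separated molecules in the gas phase reads 7.1 kcal/mol at B3LYP/6-31G(d), 2.5 kcal/mol at M06-2X/def2-TZVP and 3.0 kcal/mol at ωB97M-V/def2-TZVP. The blind forecast of 9.0 kcal/mol for the barrier in electronic energy above the separated molecules at ωB97M-V/def2-TZVP//B3LYP-D3(BJ)/def2-SVP in the gas phase lies 6.0 kcal/mol over the calculated value.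

What is that climb made of? The two partners have to change shape, and they also have to attract each other. The electronic distortion energy of partner A at B3LYP-D3(BJ)/def2-SVP in the gas phase, 8.6 kcal/mol, and that of partner B, 8.2 kcal/mol, are about the same. Against that cost stands an electronic interaction energy of -20.5 kcal/mol between the two distorted partners at the transition state at B3LYP-D3(BJ)/def2-SVP in the gas phase. And what does the whole step deliver once the ring is closed? The calculation arrives at a reaction energy of -55.7 kcal/mol in electronic energy between the separate, relaxed molecules of the two sides at ωB97M-V/def2-TZVP//B3LYP-D3(BJ)/def2-SVP in the gas phase.

Distances and energies leave one question open: how far has the bonding itself come at the saddle point? Terms are needed here as well: bond orders are Wiberg bond orders in the IAO basis and charges are IAO charges, at B3LYP-D3(BJ)/def2-SVP. The structure carries C9-C8 with a bond order of 0.35 at the transition state and C4-C5 with a bond order of 0.15. Of the bonds already present, the same point has C5-C8 with a bond order of 1.52 and C9-N1 with a bond order of 1.34. Put as progress, C9-C8 has covered 35% of the way to its product bond order, and C4-C5 has covered 15% of the way to its product bond order. What does the motion across the saddle look like? C9-C8 makes up 85% of the stretching of the two forming bonds in the imaginary mode. One figure remains to be asked for, the overall advance of the two new bonds. The two forming bonds have made 25% of their change in bond order on average at the transition state. The blind forecast that the transition state would be early holds: the saddle point is early.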